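`O=[N+]([O-])/[CH:2]=[CH:7]/[CH:9]=[CH2:8].O=C1OC[CH:1]=[CH:6]1`

Notes to self, cycloaddition of the nitrodiene with the butenolide. The ring in which everything changes runs C1, C2, C7, C9, C8, C6 and back to C1: at the saddle point the reacting atoms form a ring of six atoms, and the approach is endo.

The diene is `O=[N+]([O-])/[CH:2]=[CH:7]/[CH:9]=[CH2:8]`. The nitro group stands on C2, and C8 is the plain methylene end. The partner is `O=C1OC[CH:1]=[CH:6]1`, a lactone with a ring of five atoms. In it C6 is bonded to the carbonyl carbon, while C1 is bonded to the methylene group next to the ring oxygen. Reading across to the product `O=C1OC[C@H:1]2[C@@H:2]([N+](=O)[O-])[CH:7]=[CH:9][CH2:8][C@@H:6]12`: C8-C6 forms and C2-C1 forms, which gives two new carbon-carbon bonds. C8-C9 drops to a single bond, C7-C2 drops to a single bond, and C6-C1 drops to a single bond. C9-C7 rises to a double bond. The nitro-bearing carbon ends up next to C1, and the lactone stays intact, now joined to the new carbocycle along C6-C1.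

How high is the barrier, and how much energy does the step release? The convention comes before any number: the level is B3LYP-D3(BJ)/def2-SVP in the gas phase and the energies are given in electronic energy, unless something else is named; a barrier is counted from the separated molecules. The saddle point and the minima on both sides were optimised there; all other levels are single points on those geometries. At the geometry's own level the calculation gives a 10.4 kcal/mol barrier in electronic energy above the separated molecules at B3LYP-D3(BJ)/def2-SVP in the gas phase. Alongside it comes a reaction energy of -41.2 kcal/mol in electronic energy between the separate, relaxed molecules of the two sides at B3LYP-D3(BJ)/def2-SVP in the gas phase.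

How far does the number differ once the level is changed? I take the related level with the Pople basis set to begin with. There the result is a 22.2 kcal/mol barrier in electronic energy above the separated molecules at B3LYP/6-31G(d)//B3LYP-D3(BJ)/def2-SVP in the gas phase. As a shift, going from B3LYP-D3(BJ)/def2-SVP to B3LYP/6-31G(d)//B3LYP-D3(BJ)/def2-SVP, in electronic energy in the gas phase, raises the barrier, counted from the separated molecules, by 11.8 kcal/mol. For the whole step this level has a reaction energy of -28.6 kcal/mol in electronic energy between the separate, relaxed molecules of the two sides at B3LYP/6-31G(d)//B3LYP-D3(BJ)/def2-SVP in the gas phase.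

Next, the two range-separated levels, one basis set after the other. The single points yield a 17.3 kcal/mol barrier in electronic energy above the separated molecules at ωB97X-D/6-311+G(d,p)//B3LYP-D3(BJ)/def2-SVP in the gas phase. Against the starting level, going from B3LYP-D3(BJ)/def2-SVP to ωB97X-D/6-311+G(d,p)//B3LYP-D3(BJ)/def2-SVP, in electronic energy in the gas phase, raises the barrier, counted from the separated molecules, by 6.9 kcal/mol. The accompanying value is a reaction energy of -41.7 kcal/mol in electronic energy between the separate, relaxed molecules of the two sides at ωB97X-D/6-311+G(d,p)//B3LYP-D3(BJ)/def2-SVP in the gas phase.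

With the triple-zeta set I find a 19.5 kcal/mol barrier in electronic energy above the separated molecules at ωB97X-D/def2-TZVP//B3LYP-D3(BJ)/def2-SVP in the gas phase. Here going from B3LYP-D3(BJ)/def2-SVP to ωB97X-D/def2-TZVP//B3LYP-D3(BJ)/def2-SVP, in electronic energy in the gas phase, raises the barrier, counted from the separated molecules, by 9.1 kcal/mol. The step itself comes out with a reaction energy of -38.8 kcal/mol in electronic energy between the separate, relaxed molecules of the two sides at ωB97X-D/def2-TZVP//B3LYP-D3(BJ)/def2-SVP in the gas phase.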